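Start with what sits on the reacting atoms in `CC[N-:6]/[N+:4](C)=[N:5]/C.C[CH:9]=[CH2:1]>>CC[N:6]1[N:4](C)[N:5](C)[C@@H:9](C)[CH2:1]1`. In the nitrogen chain, N6 carries the negative charge and an ethyl group, N4 carries the positive charge and a methyl group, and N5 carries a methyl group. On the alkene, C9 bears a methyl group and C1 is a bare methylene end. N5-C9 and N6-C1 form, and the drawn product is a five-membered ring of three nitrogens and two carbons. The step drawn here, read from left to right, is a 1,3-dipolar cycloaddition of an azimine to an alkene. The path in question is the exo one.

The forecaster reasoned that lone-pair repulsion along the chain would make the dipole eager to turn its pi system into sigma bonds. It reasoned that the all-nitrogen chain would have a small gap between its frontier orbitals. Both should bring the barrier under those of more stabilised dipoles. The forecaster judged propene a weak electronic partner and expected little charge-transfer help. It expected the alkyl groups on the nitrogens to give back part of the dipole's reactivity. The forecaster expected a downhill step, since two ordinary nitrogen-carbon single bonds would replace a charge-separated pi system.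

How high is the climb, then? For the figures that come now, unless something else is named, barriers are counted from the separated molecules and given in electronic energy, in the gas phase, at ωB97M-V/def2-TZVP//B3LYP-D3(BJ)/def2-SVP. On that footing the calculation arrives at an 18.7 kcal/mol barrier in electronic energy above the separated molecules at ωB97M-V/def2-TZVP//B3LYP-D3(BJ)/def2-SVP in the gas phase. The blind forecast of 14.0 kcal/mol for the barrier in electronic energy above the separated molecules at ωB97M-V/def2-TZVP//B3LYP-D3(BJ)/def2-SVP in the gas phase proved 4.7 kcal/mol too low.

Bare electronic energy is one way of quoting this saddle point. Zero-point energy is the next term to bring in, and with it the saddle point shows a 20.6 kcal/mol barrier in electronic energy with zero-point energy above the separated molecules at ωB97M-V/def2-TZVP//B3LYP-D3(BJ)/def2-SVP in the gas phase. The enthalpy of activation is the difference in heat content between the transition state and the starting molecules, with vibrations and thermal motion counted in. Here the calculation reports a 19.7 kcal/mol barrier in enthalpy above the separated molecules at ωB97M-V/def2-TZVP//B3LYP-D3(BJ)/def2-SVP in the gas phase.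

Free energy is the quantity to look at now. The plain harmonic treatment yields a 33.6 kcal/mol barrier in free energy (harmonic, 1 atm) above the separated molecules at ωB97M-V/def2-TZVP//B3LYP-D3(BJ)/def2-SVP in the gas phase. Treating the low modes after Grimme gives a 33.7 kcal/mol barrier in free energy (low modes after Grimme, 1 atm) above the separated molecules at ωB97M-V/def2-TZVP//B3LYP-D3(BJ)/def2-SVP in the gas phase. Changing the standard state brings a 31.7 kcal/mol barrier in free energy (harmonic, 1 M) above the separated molecules at ωB97M-V/def2-TZVP//B3LYP-D3(BJ)/def2-SVP in the gas phase for the harmonic case and a 31.8 kcal/mol barrier in free energy (low modes after Grimme, 1 M) above the separated molecules at ωB97M-V/def2-TZVP//B3LYP-D3(BJ)/def2-SVP in the gas phase for the Grimme case.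

Each of these counts from the separated molecules. The other starting point is the complex that the two partners form. From that complex the calculation shows a 21.6 kcal/mol barrier in electronic energy above the complex of the two partners at ωB97M-V/def2-TZVP//B3LYP-D3(BJ)/def2-SVP in the gas phase. In free energy the same start yields a 24.4 kcal/mol barrier in free energy (low modes after Grimme, 1 M) above the complex of the two partners at ωB97M-V/def2-TZVP//B3LYP-D3(BJ)/def2-SVP in the gas phase.

Where does the step lead? The path ends on a -30.4 kcal/mol reaction energy in electronic energy between the minima at the two ends of the path at ωB97M-V/def2-TZVP//B3LYP-D3(BJ)/def2-SVP in the gas phase. The full step shows a -36.5 kcal/mol reaction energy in electronic energy between the separate, relaxed molecules of the two sides at ωB97M-V/def2-TZVP//B3LYP-D3(BJ)/def2-SVP in the gas phase. For the energy of the whole step, the blind forecast of -35.0 kcal/mol for the reaction energy in electronic energy between the separate, relaxed molecules of the two sides at ωB97M-V/def2-TZVP//B3LYP-D3(BJ)/def2-SVP in the gas phase proved 1.5 kcal/mol too high, which counts as a hit.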